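Bonds to settle in `C[C:3](=O)[O:5]/[C:9](C)=[CH:2]\[C:8](c1ccccc1)=[O:7]>>C[C:3](=O)[O:7]/[C:8](c1ccccc1)=[CH:2]\[C:9](C)=[O:5]`: O7-C3 has to be made and O5-C3 has to be broken. As drawn, from left to right, this step is a 1,5-shift of an acyl group between the two oxygens of an enol ester of a 1,3-dicarbonyl compound.

Reading the reactant from the left: a methyl group on C3, then C3 double-bonded to its own carbonyl oxygen and single-bonded to O5, so C3 is the carbon of an acetyl group and O5 is the ester oxygen. O5 is bonded to C9, which also carries a methyl group and a double bond to C2. C2 has one hydrogen and a single bond to C8. C8 is a ketone carbon: it bears a phenyl ring and a double bond to O7. As drawn, O5 and C8 stand cis across C9-C2, and the two oxygens are the ends of the chain O5, C9, C2, C8, O7, with three carbons between them. C3 keeps its methyl group and its carbonyl oxygen throughout; what changes at C3 is the oxygen of the ester link.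

Along the chain, C8-C2 rises to a double bond and C9-O5 rises to a double bond, while O7-C8 drops to a single bond and C2-C9 drops to a single bond. New in the product: O7 is the ester oxygen, cis to C9 across C8-C2, and C9 is a ketone carbon. The phenyl ring stays on C8 and the methyl group stays on C9, so the enol carbon bearing the ester link carries methyl in the reactant and phenyl in the product.

Electronic energies in the gas phase, barriers from the reactant at its lowest located minimum; both levels on geometries from B3LYP-D3(BJ)/def2-SVP. Between B3LYP-D3(BJ)/def2-SVP and B3LYP-D3(BJ)/def2-TZVP this step's barrier moves by -0.3 kcal/mol: from 11.9 kcal/mol to 11.6 kcal/mol. Its class, 160 steps computed alike, has a median of -0.1 kcal/mol for that change, with eight of ten from -0.5 kcal/mol to +0.7 kcal/mol: this step lies inside that span. A small median move, -0.1 kcal/mol: on a next step of this class computed alike allow for 0.8 kcal/mol around the barrier at B3LYP-D3(BJ)/def2-SVP with the median added: so near the sum came to the barrier at B3LYP-D3(BJ)/def2-TZVP in eight of ten or more of these steps. For this step too the sum came within the allowance: 11.8 kcal/mol, 0.2 kcal/mol from its barrier at B3LYP-D3(BJ)/def2-TZVP.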